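`O=[C:4]1[CH:5]=[CH:6][C@@:7]1(F)c1ccco1`

Of the bonds C4-C7, C4-C5, C5-C6 and C6-C7, which are made and which are broken in `O=[C:4]1[CH:5]=[CH:6][C@@:7]1(F)c1ccco1>>O=[C:4]=[CH:5]/[CH:6]=[C:7](\F)c1ccco1`?

The step drawn here, read from left to right, is an electrocyclic ring opening of a cyclobutenone to a vinylketene.

One bond breaks: C4-C7, a single bond of the ring. No two atoms that stand apart in the reactant are joined in the product. The remaining changes are changes of bond order along the chain of C4, C5, C6 and C7. C4-C5 rises to a double bond, C6-C7 rises to a double bond, and C5-C6 drops to a single bond.

What does the reactant carry at these four atoms? Its four-membered ring is made up of C4, C5, C6 and C7. C4 is the carbonyl carbon, with its oxygen outside the ring. C5 and C6 each bear one hydrogen and share the double bond of the ring. C7 is a stereocentre with four different neighbours: C4, C6, a fluorine and a furan ring, which is attached through the furan carbon next to the furan oxygen. None of the bonds of the furan ring stands among those that change.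

What is new in the product? The ring is gone, and an open chain takes its place. C4 now has double bonds to both its oxygen and C5, which makes up the ketene unit. C7 keeps the fluorine and the furan ring and is no longer a stereocentre. The C6-C7 double bond is drawn with the fluorine on the same side as C5 and the furan ring on the same side as the hydrogen of C6.

Geometries from B3LYP-D3(BJ)/def2-SVP; on them electronic energies in the gas phase, barriers from the minimum at the reactant end of the path.

This step's barrier reads 26.5 kcal/mol at B3LYP-D3(BJ)/def2-SVP and 32.5 kcal/mol at ωB97M-V/def2-TZVP, a move by +6.0 kcal/mol.

In its class, 91 steps computed alike, the same change comes to +4.1 kcal/mol in the median and to between +2.9 kcal/mol and +5.2 kcal/mol in eight of ten: this step lies over the upper end of that span.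

What to allow for on a next step of this class computed alike: 1.2 kcal/mol around the barrier at B3LYP-D3(BJ)/def2-SVP with the class's median added, as in eight of ten or more of these steps.

For this step the sum did not come within the allowance: 30.6 kcal/mol, 1.9 kcal/mol from its barrier at ωB97M-V/def2-TZVP.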